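The question: how high is the barrier of the step `c1cc([C@H:7]2[N:4]=[CH:5][CH2:3]2)ccn1>>c1cc(/[CH:7]=[N:4]\[CH:5]=[CH2:3])ccn1`, and which number does the word barrier stand for?

The reactant, `[CH:5]1=[N:4][C@H:7](c2ccncc2)[CH2:3]1`, is a four-membered ring with a pyridine ring as its one substituent. C7 carries that pyridine ring and one hydrogen, and it is bonded to N4 and C3. N4 is double-bonded to C5, which carries one hydrogen. C3 is a methylene group joining C5 to C7. In the product, `[CH2:3]=[CH:5]/[N:4]=[CH:7]\c1ccncc1`, the pyridine ring stands on C7 of an open chain that ends in the methylene group C3. C3-C7 breaks. C3-C5 rises to a double bond. N4-C7 rises to a double bond. C5-N4 drops to a single bond.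

As drawn, from left to right, this step is a four-electron ring opening of a 1-azetine.

How high is the saddle point between these two structures? How does that height move when the kind of energy, the level of theory or the medium changes?

Barriers are counted from the reactant at its lowest located minimum; unless something else is named they are given in electronic energy, in the gas phase, at ωB97M-V/def2-TZVP//B3LYP-D3(BJ)/def2-SVP. On this convention the step has a 38.8 kcal/mol barrier in electronic energy above the reactant at its lowest located minimum at ωB97M-V/def2-TZVP//B3LYP-D3(BJ)/def2-SVP in the gas phase.

Now take the kinds of energy in turn, starting from that bare electronic energy. With zero-point energy the step shows a 37.0 kcal/mol barrier in electronic energy with zero-point energy above the reactant at its lowest located minimum at ωB97M-V/def2-TZVP//B3LYP-D3(BJ)/def2-SVP in the gas phase. Going from electronic energy to electronic energy with zero-point energy at B3LYP-D3(BJ)/def2-SVP in the gas phase lowers the barrier, counted from the reactant at its lowest located minimum, by 1.8 kcal/mol.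

The enthalpy of activation is the difference in enthalpy between the saddle point and the reactant, with zero-point and thermal terms included at constant pressure. In enthalpy the saddle point carries a 37.0 kcal/mol barrier in enthalpy above the reactant at its lowest located minimum at ωB97M-V/def2-TZVP//B3LYP-D3(BJ)/def2-SVP in the gas phase. Going from electronic energy to enthalpy at B3LYP-D3(BJ)/def2-SVP in the gas phase lowers the barrier, counted from the reactant at its lowest located minimum, by 1.8 kcal/mol.

The harmonic treatment of the vibrations yields a 37.4 kcal/mol barrier in free energy (harmonic, 1 atm) above the reactant at its lowest located minimum at ωB97M-V/def2-TZVP//B3LYP-D3(BJ)/def2-SVP in the gas phase. Going from electronic energy to free energy (harmonic, 1 atm) at B3LYP-D3(BJ)/def2-SVP in the gas phase lowers the barrier, counted from the reactant at its lowest located minimum, by 1.4 kcal/mol. With the low modes treated after Grimme, the saddle point carries a 37.2 kcal/mol barrier in free energy (low modes after Grimme, 1 atm) above the reactant at its lowest located minimum at ωB97M-V/def2-TZVP//B3LYP-D3(BJ)/def2-SVP in the gas phase. Going from electronic energy to free energy (low modes after Grimme, 1 atm) at B3LYP-D3(BJ)/def2-SVP in the gas phase lowers the barrier, counted from the reactant at its lowest located minimum, by 1.6 kcal/mol. The standard state is the remaining choice. The harmonic treatment then yields a 37.4 kcal/mol barrier in free energy (harmonic, 1 M) above the reactant at its lowest located minimum at ωB97M-V/def2-TZVP//B3LYP-D3(BJ)/def2-SVP in the gas phase, and the treatment of the low modes yields a 37.2 kcal/mol barrier in free energy (low modes after Grimme, 1 M) above the reactant at its lowest located minimum at ωB97M-V/def2-TZVP//B3LYP-D3(BJ)/def2-SVP in the gas phase.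

Now the geometries stay fixed and the method of the single-point energy changes. The barrier in electronic energy above the reactant at its lowest located minimum in the gas phase, always with the saddle point and the minima on both sides as optimised at B3LYP-D3(BJ)/def2-SVP, comes to 34.3 kcal/mol at B3LYP-D3(BJ)/def2-SVP, 32.9 kcal/mol at B3LYP-D3(BJ)/def2-TZVP, 38.1 kcal/mol at M06-2X/def2-TZVP and 38.8 kcal/mol at ωB97M-V/def2-TZVP. First, in electronic energy in the gas phase, the change from B3LYP-D3(BJ)/def2-SVP to B3LYP-D3(BJ)/def2-TZVP//B3LYP-D3(BJ)/def2-SVP lowers the barrier, counted from the reactant at its lowest located minimum, by 1.4 kcal/mol. Second, in electronic energy in the gas phase, the change from B3LYP-D3(BJ)/def2-SVP to M06-2X/def2-TZVP//B3LYP-D3(BJ)/def2-SVP raises the barrier, counted from the reactant at its lowest located minimum, by 3.8 kcal/mol.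

Next, going from the gas phase to a conductor-like polarizable continuum model of acetonitrile at B3LYP-D3(BJ)/def2-SVP, in electronic energy, moves the barrier, counted from the reactant at its lowest located minimum, by 0.0 kcal/mol, which counts as about the same. Then, going from the gas phase to a conductor-like polarizable continuum model of toluene at B3LYP-D3(BJ)/def2-SVP, in electronic energy, moves the barrier, counted from the reactant at its lowest located minimum, by 0.0 kcal/mol, which counts as about the same. Finally, going from the gas phase to the SMD (solvation model based on density) continuum model of toluene at B3LYP-D3(BJ)/def2-SVP, in electronic energy, raises the barrier, counted from the reactant at its lowest located minimum, by 1.1 kcal/mol.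

Where does the step lead? The path has a -6.3 kcal/mol reaction energy in electronic energy between the minima at the two ends of the path at B3LYP-D3(BJ)/def2-SVP in the gas phase. The step ends with a -0.5 kcal/mol reaction energy in electronic energy between the minima at the two ends of the path at ωB97M-V/def2-TZVP//B3LYP-D3(BJ)/def2-SVP in the gas phase.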